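We begin by drawing the step on the board: `n1cn(c2ccccc12)CC1[CH2:1]CN(CC1)CC(=O)Nc1nc2ccc(cc2s1)F.O=C1[N:8]([O:7])C(=O)c2c1cccc2>>n1(C[C@@H]2CCN(CC(Nc3sc4c(n3)ccc(c4)F)=O)C[CH:1]2)c2ccccc2nc1.c12c(cccc1)C([N:8]([OH:7])C2=O)=O`. The forecaster reasoned that the electrophilic phthalimide oxyl radical would take H1 from C1, a secondary ring carbon of the piperidine. Let us take its thoughts one at a time. The forecaster judged C1 to sit one carbon away from the ring nitrogen, beta to it and not alpha. It concluded that the nitrogen lone pair could not stabilise the developing radical by direct overlap. The new radical should be an ordinary secondary alkyl radical. The forecaster argued that the carbon-hydrogen bond at such an unactivated position would be strong. It expected the new oxygen-hydrogen bond to be weaker, so the transfer should be clearly uphill. An uphill transfer should have a late transition state. The forecaster pictured H1 somewhat closer to O7 than to C1, with C1-H1 stretched beyond its normal length. It thought abstraction from an unactivated secondary position would be sluggish. It also reasoned that the two partners should lose some of their contacts when the radical moved to reach the ring hydrogen. From these thoughts the forecaster guessed a barrier and a length for each of the two bonds. The forecaster was shown the drawings, the bonds that change, the method and what was asked, but no number.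

Now we turn to the calculation. The drawing shows a hydrogen atom transfer to the phthalimide N-oxyl radical. The origin of both energies and geometries is a neural network potential, OrbMol v2. The potential aims to copy ωB97M-V with def2-TZVPD. The electronic energies were corrected by a small network taught on similar steps at the potential's target DFT level. On the board from here on, the scale is gas-phase electronic energy, from the complex of both partners. The energy balance of the step stands at a 15.0 kcal/mol reaction energy between the path's two minima, where the products stay together as one complex. For the climb itself we write down a 24.3 kcal/mol barrier. The blind guess of 17.0 kcal/mol for the barrier proved 7.3 kcal/mol too low. Only one starting arrangement and conformer of the partners was followed.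

Beside the two bonds that carry H1 we also note N8-O7, with N8-O7 measuring 1.25 Å at the reactant end of the path, an N8-O7 distance of 1.33 Å at the transition state and an N8-O7 distance of 1.36 Å in the path's last minimum. Turning to the bond that breaks, we put up a C1-H1 distance of 1.09 Å at the start of the path and a C1-H1 distance of 1.33 Å at the saddle. The guess of 1.33 Å for C1-H1 turned out right to the printed digit. For the bond that forms, the calculation places an H1-O7 distance of 0.98 Å at the path's product end and an H1-O7 distance of 1.21 Å in the transition structure. The forecast of 1.21 Å for H1-O7 turned out right to the printed digit. Electronic energies contain no zero-point energy, and a hydrogen moves in this step.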